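On seeing the structures, the forecaster thought of a hydrogen handed from one carbon to another inside a very small ring. The reactant is `CNC(=O)CC(C)C(C)C`, written with labels as `CC(C)C(C)C[C:1](=O)[NH:8][CH3:4]`. In it the carbonyl carbon C1 is bonded to the nitrogen N8, N8 carries the methyl carbon C4, and H4 is one of the hydrogens on C4. The products are `CC(C)C(C)C[CH:1]=O` and `[CH2:4]=[NH:8]`. Setting the two sides next to each other gives the list of changes: C1-H4 forms, C4-H4 breaks, N8-C1 breaks, and C4-N8 rises to a double bond. The four reacting atoms C1, N8, C4 and H4 make up a ring of four atoms at the transition state.

The forecaster reasoned that so tight a ring would cost a great deal of energy. It reasoned that the orbitals could not align well in such an arrangement, and that one hydrogen would have to be shared between two carbons in a bent geometry. The forecaster argued that the conjugation of the nitrogen lone pair with the carbonyl group would have to be given up as well. In the forecaster's view the alkyl chain on C1 would offer no help, and nothing on C4 beyond the nitrogen was expected to support the new double bond. From these reasons the barrier was expected to be very high. The forecaster judged the two products to be less stable than the reactant, and it reasoned that the transition state should therefore be late. A late transition state should, the forecaster thought, show N8-C1 stretched a long distance and H4 pulled well off C4, so both breaking bonds were expected to be strongly elongated.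

The geometry of the saddle point comes next. The calculation gives C1-H4 at 1.33 Å and C4-H4 at 1.44 Å and N8-C1 at 1.92 Å at the transition state. On the two bonds that share the hydrogen: C4-H4 at the transition state, 1.44 Å, is longer than C1-H4, 1.33 Å.

How far each bond has changed is a matter of bond orders, and here the charges are IAO charges and the bond orders are of Wiberg's kind, in the IAO basis, at B3LYP-D3(BJ)/def2-SVP on the data set's geometries. The calculation gives C1-H4 with a bond order of 0.47 at the transition state, C4-H4 with a bond order of 0.37 and N8-C1 with a bond order of 0.46. The bond between the methyl carbon and the nitrogen appears as C4-N8 with a bond order of 1.27. In shares of the whole change, C4-H4 has made 61% of its change in bond order, and N8-C1 has made 62% of its change in bond order. On these two breaking bonds: at the transition state, N8-C1 and C4-H4 are about equally far along. For the forming bond, C1-H4 has made 51% of its change in bond order at the transition state. Over the set, the three forming and breaking bonds have made 58% of their change in bond order on average, and the calculation gives a synchronicity of 0.94 at the transition state. The charges across the ring are 0.36 e on C1 at the transition state, -0.54 e on N8 and 0.07 e on H4.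

The remaining question is how high the saddle point lies. For the energies, barriers are counted from the reactant as the data set optimised it on its own; unless something else is named they are given in electronic energy, in the gas phase, at B3LYP-D3/TZVP. The RGD1 data set gives the energies, at B3LYP-D3/TZVP; ours, on the set's geometries, are the bond orders and charges, at B3LYP-D3(BJ)/def2-SVP; the set assigned the saddle point to this reaction with a trained classifier, and it reports no path followed from it at a DFT level. The calculation gives a 92.3 kcal/mol barrier in electronic energy at B3LYP-D3/TZVP in the gas phase (above the reactant as the data set optimised it on its own). The balance between the two sides is a reaction energy of 41.8 kcal/mol in electronic energy at B3LYP-D3/TZVP in the gas phase (between the molecules of the two sides, each as the data set optimised it on its own). For the back reaction, in which the two products combine to the reactant, the calculation gives a reverse barrier of 50.5 kcal/mol in electronic energy at B3LYP-D3/TZVP in the gas phase (above the separate products, each as the data set optimised it on its own).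

The verdicts can now be taken item by item. On the bond from the methyl carbon to the hydrogen: the blind forecast of 1.40 Å for C4-H4 at the transition state is 0.04 Å shorter than the calculated value and counts as a hit. On the bond from the nitrogen to the carbonyl carbon: the forecast of 1.95 Å for N8-C1 is 0.03 Å longer than the calculated value and counts as a hit. On the position of the saddle point: the blind forecast that the transition state would be late does not hold: the saddle point is central. On the height of the barrier: the blind forecast of 72.0 kcal/mol for the barrier in electronic energy at B3LYP-D3/TZVP in the gas phase (above the reactant as the data set optimised it on its own) lies 20.3 kcal/mol under the calculated value.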